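The bonds to be made and broken carry their labels in `CCC[C:9]([C-:8](C#N)[N+:2](c1ccccc1)=[CH2:6])=[O:7]>>CCC[C:9]1=[C:8](C#N)[N:2](c2ccccc2)[CH2:6][O:7]1`. C6-O7 is the new bond: O7 of the carbonyl group reaches the methylene end C6 on N2. C9-O7 drops to a single bond, N2-C6 drops to a single bond, and C8-C9 rises to a double bond. The drawn product holds a five-membered ring. The formal charges of the reactant, plus on N2 and minus on C8, are gone in the product, while the phenyl group stays on N2, the cyano group on C8 and the propyl chain on C9. As drawn, from left to right, this step is a ring closure of an acyl azomethine ylide to a 4-oxazoline.

How high is the saddle point between these two structures? How far does that figure move from one kind of energy to the next? From which point is it counted? And where does the step end?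

The setting, unless another is named: electronic energy, ωB97M-V/def2-TZVP//B3LYP-D3(BJ)/def2-SVP, the gas phase, with a barrier measured from the reactant at its lowest located minimum. The bare electronic energy comes first: the saddle point stands at a 4.2 kcal/mol barrier above the reactant at its lowest located minimum, in electronic energy at ωB97M-V/def2-TZVP//B3LYP-D3(BJ)/def2-SVP in the gas phase. Zero-point energy is the vibrational energy that a molecule keeps even in its lowest vibrational state. With that term included, the calculation places the saddle point at a 4.4 kcal/mol barrier above the reactant at its lowest located minimum, in electronic energy with zero-point energy at ωB97M-V/def2-TZVP//B3LYP-D3(BJ)/def2-SVP in the gas phase. Enthalpy comes next, with a 3.9 kcal/mol barrier above the reactant at its lowest located minimum, in enthalpy at ωB97M-V/def2-TZVP//B3LYP-D3(BJ)/def2-SVP in the gas phase. The free energy then brings a 5.7 kcal/mol barrier above the reactant at its lowest located minimum, in free energy (harmonic, 1 atm) at ωB97M-V/def2-TZVP//B3LYP-D3(BJ)/def2-SVP in the gas phase. With the low modes treated after Grimme, the climb comes out as a 5.1 kcal/mol barrier above the reactant at its lowest located minimum, in free energy (low modes after Grimme, 1 atm) at ωB97M-V/def2-TZVP//B3LYP-D3(BJ)/def2-SVP in the gas phase. The standard state is the remaining term. For the harmonic treatment, the change of standard state brings a 5.7 kcal/mol barrier above the reactant at its lowest located minimum, in free energy (harmonic, 1 M) at ωB97M-V/def2-TZVP//B3LYP-D3(BJ)/def2-SVP in the gas phase. For the treatment after Grimme, it brings a 5.1 kcal/mol barrier above the reactant at its lowest located minimum, in free energy (low modes after Grimme, 1 M) at ωB97M-V/def2-TZVP//B3LYP-D3(BJ)/def2-SVP in the gas phase.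

The step starts from one molecule, so there are no two partners to separate. The minimum at the reactant end of the path is a starting point of its own: from there, the climb comes out as a 4.2 kcal/mol barrier above the minimum at the reactant end of the path, in electronic energy at ωB97M-V/def2-TZVP//B3LYP-D3(BJ)/def2-SVP in the gas phase.

The ring closes with a reaction energy that comes to -8.4 kcal/mol between the minima at the two ends of the path, in electronic energy at B3LYP-D3(BJ)/def2-SVP in the gas phase. The step ends with a reaction energy that comes to -13.7 kcal/mol between the minima at the two ends of the path, in electronic energy at ωB97M-V/def2-TZVP//B3LYP-D3(BJ)/def2-SVP in the gas phase.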